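`C[C@:3]1(CC#N)[CH:8]=[CH:4][S:1]1`

A methyl group and a cyanomethyl group sit on C3 in `C[C@:3]1(CC#N)[CH:8]=[CH:4][S:1]1>>C/[C:3](CC#N)=[CH:8]\[CH:4]=[S:1]`, the quaternary ring carbon bonded to S1 and C8. The other sulfur bond goes to C4, which is drawn double-bonded to C8, and C4 and C8 each bear one hydrogen. The cyano group stands one carbon away from C3. Reading across the arrow, the S1-C3 bond breaks, S1-C4 rises to a double bond, C8-C3 rises to a double bond and C4-C8 drops to a single bond. The step drawn here, read from left to right, is a four-electron ring opening of a 2H-thiete.

The forecaster reasoned that C3 should become planar and radical-like on the way up. It reasoned that the two alkyl groups should stabilise that centre and lower the barrier compared with an unsubstituted thiete. The forecaster thought that a stretched bond to soft, polarizable sulfur should break comparatively easily. For the overall energy, the forecaster expected the opening of the small ring and the gain of conjugation across C3, C8, C4 and S1 to make the step downhill. It argued that the weak carbon-sulfur double bond and the loss of a strong carbon-sulfur single bond should limit the energy released.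

Energies are given in electronic energy at ωB97M-V/def2-TZVP//B3LYP-D3(BJ)/def2-SVP in the gas phase, unless something else is named, and a barrier is counted from the reactant at its lowest located minimum. For the height of the saddle point, the calculation gives a 33.2 kcal/mol barrier in electronic energy above the reactant at its lowest located minimum at ωB97M-V/def2-TZVP//B3LYP-D3(BJ)/def2-SVP in the gas phase. The blind forecast of 30.0 kcal/mol for the barrier in electronic energy above the reactant at its lowest located minimum at ωB97M-V/def2-TZVP//B3LYP-D3(BJ)/def2-SVP in the gas phase was 3.2 kcal/mol too low.

A second starting point yields a 32.8 kcal/mol barrier in electronic energy above the minimum at the reactant end of the path at ωB97M-V/def2-TZVP//B3LYP-D3(BJ)/def2-SVP in the gas phase.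

The structures now stay fixed while the method of the single-point energy changes. With the saddle point and the minima on both sides kept as optimised at B3LYP-D3(BJ)/def2-SVP, the barrier in electronic energy above the reactant at its lowest located minimum in the gas phase comes to 26.2 kcal/mol at B3LYP-D3(BJ)/def2-SVP, 26.2 kcal/mol at B3LYP-D3(BJ)/def2-TZVP, 31.9 kcal/mol at ωB97X-D/6-311+G(d,p), 32.3 kcal/mol at ωB97X-D/def2-SVP and 33.2 kcal/mol at ωB97M-V/def2-TZVP. Each of the next comparisons starts from the level of the geometry. In electronic energy in the gas phase, the change from B3LYP-D3(BJ)/def2-SVP to B3LYP-D3(BJ)/def2-TZVP//B3LYP-D3(BJ)/def2-SVP moves the barrier, counted from the reactant at its lowest located minimum, by 0.0 kcal/mol, which counts as about the same. Next, in electronic energy in the gas phase, the change from B3LYP-D3(BJ)/def2-SVP to ωB97X-D/def2-SVP//B3LYP-D3(BJ)/def2-SVP raises the barrier, counted from the reactant at its lowest located minimum, by 6.1 kcal/mol. In electronic energy in the gas phase, the change from B3LYP-D3(BJ)/def2-SVP to ωB97X-D/6-311+G(d,p)//B3LYP-D3(BJ)/def2-SVP raises the barrier, counted from the reactant at its lowest located minimum, by 5.7 kcal/mol.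

The step leads to the open chain `C/C(=C\C=S)CC#N`. The calculation assigns the path a reaction energy of 0.0 kcal/mol in electronic energy between the minima at the two ends of the path at ωB97M-V/def2-TZVP//B3LYP-D3(BJ)/def2-SVP in the gas phase. Beside it stands a reaction energy of -6.6 kcal/mol in electronic energy between the minima at the two ends of the path at B3LYP-D3(BJ)/def2-SVP in the gas phase. The remaining figure is a reaction energy of -2.1 kcal/mol in electronic energy between the separate, relaxed molecules of the two sides at ωB97M-V/def2-TZVP//B3LYP-D3(BJ)/def2-SVP in the gas phase. The blind forecast of -7.0 kcal/mol for the reaction energy in electronic energy between the separate, relaxed molecules of the two sides at ωB97M-V/def2-TZVP//B3LYP-D3(BJ)/def2-SVP in the gas phase was 4.9 kcal/mol too low.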